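Bonds to make, reading off `CC(=O)[CH:6]=[N+:8]=[N-:1].C[Si](C)(C)OC[C:9]#[CH:5]>>CC(=O)[C@@H:6]1[N:8]=[N:1][CH:5]=[C:9]1CO[Si](C)(C)C`: C6-C9 and N1-C5. Nothing as drawn breaks. C6-N8 drops to a single bond, and C9-C5, triple in the starting alkyne, is drawn double in the product. In `CC(=O)[CH:6]=[N+:8]=[N-:1]`, N8 carries the formal plus charge and N1 the formal minus charge, while C6 carries the carbonyl group and one hydrogen. In `[CH:5]#[C:9]CO[Si](C)(C)C`, C5 is the terminal carbon with its hydrogen, and C9 holds the methylene that leads through oxygen to the trimethylsilyl group. C6, N8, N1, C5 and C9 make up the five-membered ring of the product.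

The step drawn here, read from left to right, is a 1,3-dipolar cycloaddition of a diazo compound to an alkyne.

The saddle point and the minima on both sides were optimised at B3LYP-D3(BJ)/def2-SVP, and every other level in these notes is a single point on those geometries. At the saddle point the reacting atoms form a ring of five atoms, and the carbonyl group on C6 is s-trans.

Open questions for me: how high is the barrier on the geometry's own level, what does the reaction energy come to, and how far do these numbers differ from level to level?

Unless something else is named, barriers are counted from the separated molecules and given in electronic energy, in the gas phase, at B3LYP-D3(BJ)/def2-SVP. For the step itself, the calculation finds a barrier that comes to 11.3 kcal/mol in electronic energy above the separated molecules at B3LYP-D3(BJ)/def2-SVP in the gas phase. The two sides of the drawn equation stand apart by a -51.3 kcal/mol reaction energy in electronic energy between the separate, relaxed molecules of the two sides at B3LYP-D3(BJ)/def2-SVP in the gas phase.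

Now the single points, starting with B3LYP/def2-SVP, which shares its basis set with the geometry's level. The step here has a barrier that comes to 20.9 kcal/mol in electronic energy above the separated molecules at B3LYP/def2-SVP//B3LYP-D3(BJ)/def2-SVP in the gas phase. Beside it stands a -43.2 kcal/mol reaction energy in electronic energy between the separate, relaxed molecules of the two sides at B3LYP/def2-SVP//B3LYP-D3(BJ)/def2-SVP in the gas phase. Going from B3LYP-D3(BJ)/def2-SVP to B3LYP/def2-SVP//B3LYP-D3(BJ)/def2-SVP, in electronic energy in the gas phase, raises the barrier, counted from the separated molecules, by 9.6 kcal/mol.

Next, the same functional name with another basis set, B3LYP/6-31G(d). This entry brings a barrier that comes to 19.3 kcal/mol in electronic energy above the separated molecules at B3LYP/6-31G(d)//B3LYP-D3(BJ)/def2-SVP in the gas phase. For the two sides, my notes take down a -45.7 kcal/mol reaction energy in electronic energy between the separate, relaxed molecules of the two sides at B3LYP/6-31G(d)//B3LYP-D3(BJ)/def2-SVP in the gas phase. Going from B3LYP-D3(BJ)/def2-SVP to B3LYP/6-31G(d)//B3LYP-D3(BJ)/def2-SVP, in electronic energy in the gas phase, raises the barrier, counted from the separated molecules, by 8.0 kcal/mol.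

That basis set appears again next, now under another functional. Here the step comes with a barrier that comes to 14.3 kcal/mol in electronic energy above the separated molecules at M06-2X/6-31G(d)//B3LYP-D3(BJ)/def2-SVP in the gas phase. The two sides stand apart by a -55.6 kcal/mol reaction energy in electronic energy between the separate, relaxed molecules of the two sides at M06-2X/6-31G(d)//B3LYP-D3(BJ)/def2-SVP in the gas phase. Going from B3LYP-D3(BJ)/def2-SVP to M06-2X/6-31G(d)//B3LYP-D3(BJ)/def2-SVP, in electronic energy in the gas phase, raises the barrier, counted from the separated molecules, by 3.0 kcal/mol.

The remaining level is ωB97X-D/def2-TZVP, with a functional and a basis set of its own. On the same geometries the step has a barrier that comes to 19.1 kcal/mol in electronic energy above the separated molecules at ωB97X-D/def2-TZVP//B3LYP-D3(BJ)/def2-SVP in the gas phase. Its companion number is a -50.0 kcal/mol reaction energy in electronic energy between the separate, relaxed molecules of the two sides at ωB97X-D/def2-TZVP//B3LYP-D3(BJ)/def2-SVP in the gas phase. Going from B3LYP-D3(BJ)/def2-SVP to ωB97X-D/def2-TZVP//B3LYP-D3(BJ)/def2-SVP, in electronic energy in the gas phase, raises the barrier, counted from the separated molecules, by 7.8 kcal/mol.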